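How high is the barrier for the sugar-like ring of this molecule to leave its chair? The answer begins with the drawing: `NS(=O)(=O)c1ccc(C(=O)NCc2c[n:6]([C@@H:4]3[O:7][CH2:9][C@@H:5]([OH:2])[C@@H:3]([OH:10])[C@@H:8]3[OH:1])nn2)cc1`. No bond forms or breaks: this is a tetrahydropyran ring passing out of its chair. The ring runs C4-C8-C3-C5-C9-O7, a six-membered ring of five carbons and one oxygen, and O7 also bonds to C4 to close it. A neural network potential named OrbMol v2 produced geometries and energies. C4 carries N6 of a triazole, whose substituted carbon leads through a methylene group and an amide to a benzene ring ending in a sulfonamide. C8, C3 and C5 each carry a hydroxyl group, through O1, O10 and O2 in turn, and C9 is a plain methylene group. What folds is the ring itself, while the triazole arm rides along on C4 beside the hydroxyl group on C8. The drawing fixes the configuration at each substituted ring carbon and leaves the shape open. Which chair does the path leave, and how does each group stand on it? What shape does the ring reach? How deep is its pucker at each point? The chair is the one in which N6 on C4 is equatorial, O1 on C8 is axial, O10 on C3 is axial and O2 on C5 is equatorial. The path starts from this chair, which need not be the lower one. The two minima are a chair and a twist-boat. In the chair the total pucker of the ring is 0.58 Å, at the saddle point 0.57 Å, in the twist-boat 0.75 Å. The zero is the first minimum, with gas-phase electronic energy, save where noted. The step requires a climb of 8.4 kcal/mol in electronic energy to the saddle point and carries a free energy barrier of 8.4 kcal/mol at 298 K (low modes treated after Grimme). The path began from a single starting conformer. Counted from the start, the final form is 5.3 kcal/mol higher in electronic energy. In free energy at 298 K, the end minus the start is 5.1 kcal/mol. The potential approximates ωB97M-V/def2-TZVPD. The twist-boat needs 3.1 kcal/mol in electronic energy for the reverse step. The inverted chair lies beyond this step and was not computed.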